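What leaves the ring in `CCOC(=O)[C:5]1=[C:7](C(=O)OC)[C:8](=[O:4])[C:10](=[O:9])[N:1]1C>>CCOC(=O)/[C:5]([C:7](C(=O)OC)=[C:8]=[O:4])=[N:1]\C.[C-:10]#[O+:9]`? The forecaster pictured C10 departing with O9 and the other ring atoms relaxing into a conjugated chain. The step drawn here, read from left to right, is a loss of carbon monoxide from a pyrrole-2,3-dione to an imidoylketene.

What do the structures themselves settle? The ring has five atoms: N1, C5, C7, C8 and C10. C10 carries O9 and is joined to N1 on one side and to C8 on the other. C8 carries O4. C5 and C7 are joined by a double bond, each of them bears an ester group, and N1 bears a methyl group. Two bonds break, N1-C10 and C10-C8. On the right of the arrow, C8-C7 rises to a double bond, N1-C5 rises to a double bond, C10-O9 rises to a triple bond, and C7-C5 drops to a single bond.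

Which of the two breaking bonds should give way more? The forecaster reasoned that C10-C8 would be a weak link between two carbonyl carbons. It reasoned that the cleavage would be helped by C8 turning into a ketene carbon. It thought that the ester on C7 would take up the negative character of that carbon. The forecaster argued that N1-C10 would have amide character and that the nitrogen lone pair would support the stretching fragment. It expected C10-C8 to be stretched a long way at the transition state and N1-C10 only moderately.

What should the climb cost, and where should its top lie? The forecaster reasoned that the barrier would be set by breaking two bonds to a carbon that would become stable only once both were gone. It expected the transition state to be central along the path.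

What shape does the path take in the calculation? The path runs in one stage.

How long are the two bonds in the intact ring? The reactant has N1-C10 at 1.40 Å at the reactant end of the path and C10-C8 at 1.57 Å.

How far have they stretched at the transition state? The optimised structure has N1-C10 at 2.11 Å at the transition state. The forecast of 1.72 Å for N1-C10 came out 0.39 Å too short. The neighbouring bond appears with C10-C8 at 2.30 Å. The forecast of 2.10 Å for C10-C8 came out 0.20 Å too short.

Next comes the bonding itself. Bond orders are Wiberg bond orders in the IAO basis and charges are IAO charges, at B3LYP-D3(BJ)/def2-SVP. The two breaking bonds stand at N1-C10 with a bond order of 0.29 at the transition state and C10-C8 with a bond order of 0.23. Within the ring the calculation finds N1-C5 with a bond order of 1.74, C8-C7 with a bond order of 1.42 and C7-C5 with a bond order of 1.10. The two carbonyl groups have C10-O9 with a bond order of 2.34 and C8-O4 with a bond order of 2.06. The carbon that goes carries C10 with a charge of 0.38 e at the reactant end of the path and C10 with a charge of 0.18 e at the transition state. The two breaking bonds have made 74% of their change in bond order on average. The blind forecast that the transition state would be central does not hold: the saddle point is late.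

How high is the climb, then? What follows is free energy (low modes after Grimme, 1 atm) at ωB97M-V/def2-TZVP on geometries from B3LYP-D3(BJ)/def2-SVP in the gas phase wherever nothing else is named, with each barrier counted from the minimum at the reactant end of the path. The step as a whole comes with a reaction energy of 18.4 kcal/mol in free energy (low modes after Grimme, 1 atm) between the minima at the two ends of the path at ωB97M-V/def2-TZVP//B3LYP-D3(BJ)/def2-SVP in the gas phase.

What does a continuum medium do to the climb? Going from the gas phase to the SMD (solvation model based on density) continuum model of toluene at B3LYP-D3(BJ)/def2-SVP, in electronic energy, raises the barrier, counted from the reactant at its lowest located minimum, by 4.0 kcal/mol. Going from the gas phase to the SMD (solvation model based on density) continuum model of acetonitrile at B3LYP-D3(BJ)/def2-SVP, in electronic energy, raises the barrier, counted from the reactant at its lowest located minimum, by 6.4 kcal/mol.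

What remains is the height itself, across the methods. With the saddle point and the minima on both sides kept as optimised at B3LYP-D3(BJ)/def2-SVP, the barrier in free energy (low modes after Grimme, 1 atm) above the minimum at the reactant end of the path in the gas phase comes to 38.7 kcal/mol at B3LYP-D3(BJ)/def2-SVP, 36.7 kcal/mol at B3LYP/6-31G(d), 35.5 kcal/mol at M06-2X/def2-TZVP, 46.5 kcal/mol at PBE0-D3(BJ)/def2-SVP and 35.8 kcal/mol at ωB97M-V/def2-TZVP. The blind forecast of 33.0 kcal/mol for the barrier in free energy (low modes after Grimme, 1 atm) above the minimum at the reactant end of the path at ωB97M-V/def2-TZVP//B3LYP-D3(BJ)/def2-SVP in the gas phase came out 2.8 kcal/mol too low.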